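`C1CC[CH:5]=[N+:8]([O-:1])C1.CC[C:4]#[C:7]C`

Bonds to make, C5-C7 and O1-C4, both read off this drawing: `C1CC[CH:5]=[N+:8]([O-:1])C1.CC[C:4]#[C:7]C>>CC[C:4]1=[C:7](C)[C@@H:5]2CCCC[N:8]2[O:1]1`. As drawn, from left to right, this step is a 1,3-dipolar cycloaddition of a nitrone to an alkyne. The left partner is a six-membered ring in which C5 is double-bonded to N8, and N8 carries O1, with a formal plus on N8 and a formal minus on O1. The right partner holds the triple bond C7-C4, with a methyl group on C7 and an ethyl group on C4. No bond is drawn as breaking outright. C5-N8 drops to a single bond, and C7-C4 ends as a double bond. O1, N8, C5, C7 and C4 close a new five-membered ring, fused to the old ring at C5-N8.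

How high is the climb to the saddle point of this step? And how far does that number depend on the kind of energy quoted?

Convention for everything below: what follows is electronic energy at ωB97M-V/def2-TZVP on geometries from B3LYP-D3(BJ)/def2-SVP in the gas phase, with each barrier counted from the separated molecules, wherever nothing else is named. Starting from the bare electronic energy, the calculation gives a barrier of 12.0 kcal/mol at ωB97M-V/def2-TZVP//B3LYP-D3(BJ)/def2-SVP in the gas phase, in electronic energy, above the separated molecules. Zero-point energy is the next term to bring in. With it included, the saddle point stands at a barrier of 13.3 kcal/mol at ωB97M-V/def2-TZVP//B3LYP-D3(BJ)/def2-SVP in the gas phase, in electronic energy with zero-point energy, above the separated molecules. As a shift, at B3LYP-D3(BJ)/def2-SVP in the gas phase, electronic energy with zero-point energy in place of electronic energy raises the barrier, counted from the separated molecules, by 1.3 kcal/mol.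

Enthalpy comes next, and the saddle point now has a barrier of 12.6 kcal/mol at ωB97M-V/def2-TZVP//B3LYP-D3(BJ)/def2-SVP in the gas phase, in enthalpy, above the separated molecules. Taken as a shift, at B3LYP-D3(BJ)/def2-SVP in the gas phase, enthalpy in place of electronic energy moves the barrier, counted from the separated molecules, by 0.6 kcal/mol: the two values count as about the same.

Free energy is the next kind on the way. In its harmonic form, with the pressure standard state, the step has a barrier of 27.9 kcal/mol at ωB97M-V/def2-TZVP//B3LYP-D3(BJ)/def2-SVP in the gas phase, in free energy (harmonic, 1 atm), above the separated molecules. As a shift, at B3LYP-D3(BJ)/def2-SVP in the gas phase, free energy (harmonic, 1 atm) in place of electronic energy raises the barrier, counted from the separated molecules, by 15.9 kcal/mol.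

The low modes are the next thing to vary. Treated after Grimme, they give a barrier of 27.5 kcal/mol at ωB97M-V/def2-TZVP//B3LYP-D3(BJ)/def2-SVP in the gas phase, in free energy (low modes after Grimme, 1 atm), above the separated molecules. The matching shift: at B3LYP-D3(BJ)/def2-SVP in the gas phase, free energy (low modes after Grimme, 1 atm) in place of electronic energy raises the barrier, counted from the separated molecules, by 15.5 kcal/mol.

Last comes the standard state. The standard state of a free energy for dissolved species is the reference concentration at which every species is taken to be present, in place of a reference pressure of the gas. On that footing the harmonic treatment yields a barrier of 26.0 kcal/mol at ωB97M-V/def2-TZVP//B3LYP-D3(BJ)/def2-SVP in the gas phase, in free energy (harmonic, 1 M), above the separated molecules. With the low modes after Grimme on the same footing, the calculation arrives at a barrier of 25.6 kcal/mol at ωB97M-V/def2-TZVP//B3LYP-D3(BJ)/def2-SVP in the gas phase, in free energy (low modes after Grimme, 1 M), above the separated molecules.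

Where does the step lead? The step has a reaction energy of -36.4 kcal/mol at B3LYP-D3(BJ)/def2-SVP in the gas phase, in electronic energy, between the minima at the two ends of the path. The step also has a reaction energy of -40.4 kcal/mol at ωB97M-V/def2-TZVP//B3LYP-D3(BJ)/def2-SVP in the gas phase, in electronic energy, between the minima at the two ends of the path.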